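Which groups sit at the reacting atoms? In the alkyne `CO[C:7]#[CH:2]`, C7 carries a methoxy group through its oxygen and C2 carries one hydrogen, at the terminal position. In the borane `C1CC1O[BH:6]OC1CC1`, B6 carries H6 and two cyclopropyloxy groups, each bound through its oxygen and each holding a three-membered carbon ring.

Where does the drawing end? The product is `CO[C:7](=[CH2:2])[B:6](OC1CC1)OC1CC1`. As drawn, from left to right, this step is a hydroboration of an alkyne by a free monomeric borane, boron and hydrogen adding to one side over four centres.

Which bonds change? C7-B6 forms, joining boron to the carbon that holds the methoxy group. C2-H6 forms at the terminal carbon, and B6-H6 breaks. C7-C2 is drawn as a triple bond in the alkyne and as a double bond in the product.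

What does each reacting atom now bear? C7 bears B6 beside its methoxy group, C2 is a methylene end with the former H6 beside its original hydrogen, and B6 bears C7 in the place of H6.

On geometries from B3LYP-D3(BJ)/def2-SVP throughout: electronic energies in the gas phase, with barriers from the separated molecules. 26.7 kcal/mol at B3LYP-D3(BJ)/def2-SVP, 33.0 kcal/mol at B3LYP-D3(BJ)/def2-TZVP: this step's barrier moves by +6.3 kcal/mol between the two. Over 67 steps of the class, computed alike, that change has a median of +4.1 kcal/mol; its middle eight tenths run from +3.5 kcal/mol to +5.6 kcal/mol: this step lies over the upper end of that span. What carries over to a next step computed alike is the barrier at B3LYP-D3(BJ)/def2-SVP plus the class's median, with an allowance of 1.5 kcal/mol, as an estimate of the barrier at B3LYP-D3(BJ)/def2-TZVP: it held in eight of ten or more of these steps. This step's own barriers, 26.7 kcal/mol at B3LYP-D3(BJ)/def2-SVP and 33.0 kcal/mol at B3LYP-D3(BJ)/def2-TZVP, differ by 6.3 kcal/mol; with the median added the sum reads 30.8 kcal/mol and misses by 2.2 kcal/mol: outside the allowance. This step does not belong to the 67 steps counted.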